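The two molecules are a butadiene that bears a cyano group on an inner carbon and an aldehyde whose carbonyl carbon is attached to a cyclopropyl ring; the product is a six-membered ring with one oxygen atom and one double bond.

`N#C[C:6]([CH:1]=[CH2:7])=[CH2:4].C1CC1[CH:3]=[O:8]>>N#C[C:6]1=[CH:1][CH2:7][O:8][C@H:3](C2CC2)[CH2:4]1`

Two new bonds, C4-C3 and C7-O8, form, and no bond breaks. In the computed path, where the path begins, the two partners lie side by side in one complex.

Reactant end of the path, transition state, product end: in that order, the labelled atoms' IAO charges, at B3LYP-D3(BJ)/def2-SVP, in e: C4 -0.23, -0.28, -0.25; C6 -0.03, 0.00, -0.04; C1 -0.14, -0.16, -0.12; C7 -0.27, -0.11, -0.04; C3 0.27, 0.17, 0.11; O8 -0.40, -0.41, -0.39.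

C3 is the carbonyl carbon of the aldehyde, bonded to O8 and to the cyclopropyl ring; on the way to the transition state C3 has become more negative by 0.10 e: the largest such shift among the labelled atoms. C7 is the methylene end of the vinyl group of the diene, bonded to C1 and remote from the cyano group; the largest shift toward positive charge among the labelled atoms on the way to the transition state is C7's: 0.16 e.

Once more in the order reactant end of the path, transition state, product end, the bonds that change have these Wiberg orders (IAO basis, at B3LYP-D3(BJ)/def2-SVP): C4-C3 0.00, 0.43, 0.98; C7-O8 0.01, 0.39, 0.98; C6-C1 1.05, 1.35, 1.79; C4-C6 1.80, 1.38, 1.00; C1-C7 1.92, 1.45, 1.03; C3-O8 1.86, 1.44, 0.94.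

Over the bonds that form or break (C4-C3 and C7-O8), and not over those that only change their order, the synchronicity at the transition state comes to 0.94; at 1 all of them would have gone through the same share of their change in bond order.

In the mode that belongs to the single imaginary frequency of 561i cm-1 at the transition state, C4-C3 has the largest share of the stretching of the two forming bonds: 57%.

Added up over the changing bonds that end at one atom, the Wiberg orders at the reactant end of the path, at the transition state and at the product end come to: C3 (C4-C3 and C3-O8): 1.86, 1.87, 1.92, the same within 0.10 at all three; C7 (C7-O8 and C1-C7): 1.93, 1.84, 2.01, at the transition state neither lowest nor highest by as much as 0.10.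

The transition state is exo, its reacting atoms form a ring of six, and for the closure of C4-C3 and C7-O8 the calculation gives a barrier in electronic energy above the separated molecules at ωB97M-V/def2-TZVP//B3LYP-D3(BJ)/def2-SVP in the gas phase that comes to 30.0 kcal/mol.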